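`[CH3:3][CH2:5][OH:11].[NH2:6][O:2][CH:7]=[CH2:1]`

The forecaster thought at once of cost on seeing the two molecules. It reasoned that an unactivated ethyl group would have to give up a primary carbon-hydrogen bond and its carbon-oxygen single bond in the same event. The forecaster argued that no special stabilisation of the ring of reacting atoms should lower the price. It reasoned that the product would carry separated charges with nothing around it to pay for them. The forecaster judged that C1 should be only a weak taker of the incoming hydrogen. The barrier was therefore expected to be very high. The forecaster reasoned that a climb toward separated charges should put the transition state close to the products. The forecaster pictured C5-O11 as already well stretched there, and it pictured H3 as past the midpoint of its crossing to C1. The transition state was expected to be late.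

What has to be known before any of this can be tested? To begin with, who is who: partner A is `[CH2:1]=[CH:7][O:2][NH2:6]`, which bears C1, O2, N6, C7 and H6, and partner B is `[CH3:3][CH2:5][OH:11]`, which bears C3, C5, H3 and O11. The whole change is written `[CH3:3][CH2:5][OH:11].[NH2:6][O:2][CH:7]=[CH2:1]>>[CH2:3]=[CH2:5].[CH3:1]/[CH:7]=[O+:2]\[NH-:6].[OH2:11]`. From the drawing, C3-H3 breaks and H3-C1 forms, which carries a hydrogen between the partners. C5-O11 breaks, and O11-H6 forms while N6-H6 breaks, which releases water. The carbons C3 and C5 end up in the product `C=C`. The atoms C1, C7, O2 and N6 end up in the product `[CH3:1]/[CH:7]=[O+:2]\[NH-:6]`, drawn with a positive formal charge on O2 and a negative one on N6. The reacting atoms close a ring of nine at the transition state.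

Does all of this happen in a single passage? According to the calculation, the path runs in one stage.

Where do the atoms stand at the top? The calculation gives 1.33 Å for O11-H6 and 1.23 Å for H3-C1 and 1.19 Å for N6-H6 and 2.01 Å for C5-O11 and 1.66 Å for C3-H3 at the transition state. For scale, the same geometries give a C5-O11 distance of 1.42 Å at the reactant end of the path and a C3-H3 distance of 1.10 Å.

Distances alone do not tell how much bonding is left, which calls for a convention: the bond orders are of Wiberg's kind, in the IAO basis and the charges are IAO charges, at B3LYP-D3(BJ)/def2-SVP. On that count, C3-H3 has covered 76% of the way to its product bond order at the transition state, and H3-C1 has covered 72% of the way to its product bond order. For the leaving oxygen, C5-O11 has covered 63% of the way to its product bond order. What of the proton that travels from nitrogen to oxygen? Here N6-H6 has covered 40% of the way to its product bond order, and at the transition state, O11-H6 and N6-H6 are about equally far along. Over the whole set, the several forming and breaking bonds have made 59% of their change in bond order on average at the transition state.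

Does charge pile up on the departing oxygen? The calculation gives a charge of -0.53 e on O11 at the reactant end of the path and then a charge of -0.70 e on O11 at the transition state.

Now the height, which needs its own convention: energies are given in electronic energy at ωB97M-V/def2-TZVP//B3LYP-D3(BJ)/def2-SVP in the gas phase, unless something else is named, and a barrier is counted from the complex of the two partners. The calculation gives a barrier of 87.7 kcal/mol in electronic energy above the complex of the two partners at ωB97M-V/def2-TZVP//B3LYP-D3(BJ)/def2-SVP in the gas phase. The other end of the path lies at a reaction energy of 44.1 kcal/mol in electronic energy between the minima at the two ends of the path at ωB97M-V/def2-TZVP//B3LYP-D3(BJ)/def2-SVP in the gas phase.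

Which partner pays for reaching this shape? In the split of the barrier, the electronic distortion energy of partner A at B3LYP-D3(BJ)/def2-SVP in the gas phase, 23.6 kcal/mol, is smaller than that of partner B, 100.4 kcal/mol. The calculation sets against these costs an electronic interaction energy of -55.9 kcal/mol between the two distorted partners at the transition state at B3LYP-D3(BJ)/def2-SVP in the gas phase.

There remain the four items on which the forecaster committed itself. On the height of the barrier: the blind forecast of 62.0 kcal/mol for the barrier in electronic energy above the complex of the two partners at ωB97M-V/def2-TZVP//B3LYP-D3(BJ)/def2-SVP in the gas phase came out 25.7 kcal/mol too low. On the new bond to C1: the blind forecast of 1.38 Å for H3-C1 at the transition state came out 0.15 Å too long, which counts as a hit. On the bond to the leaving oxygen: the forecast of 2.05 Å for C5-O11 came out 0.04 Å too long, which counts as a hit. On the place of the transition state along the path: the blind forecast that the transition state would be late does not hold: the transition state is central.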